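I start from the drawing: `c1c2c(ccc1)c(cs2)[C:6](=[CH2:9])c1cc(OC)c(c(OC)c1)OC.C1CC[CH:1]CC1>>O(C)c1c(c(OC)cc([C:6](c2c3c(sc2)cccc3)[CH2:9][CH:1]2CCCCC2)c1)OC`. C6 carries two ring systems, a trimethoxyphenyl ring and a benzothiophene. It has no hydrogen. C9, its partner in the double bond, is a methylene carbon with two hydrogens and no other substituent. The cyclohexyl radical is a six-membered ring. C1 is one of its carbons. It holds one hydrogen and the unpaired electron, and both its neighbours in the ring are methylene carbons.

Now I note what has to change. C9-C1 forms. Nothing breaks as drawn. C9-C6 falls to a single bond. In the product the unpaired electron stands on C6, between the two ring systems. The step is an addition of a carbon radical at the unsubstituted end of a vinyl arene.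

I have to settle these questions. How far apart are C9 and C1 at the saddle? How long is C9-C6 there? How high is the barrier, and where does the step end?

I take the double bond as my reference, and I read C9-C6 at 1.33 Å at the reactant end. Now the saddle point: the optimised structure shows a C9-C1 length of 2.35 Å at the saddle, with C9-C6 measuring 1.36 Å at the saddle. Then the other side of the step: I find a C9-C1 length of 1.55 Å at the product end of the path, with a C9-C6 separation of 1.50 Å at the path's product end.

I turn to the energies: the zero is the complex of the two partners, with gas-phase free energy (1 atm, 298 K, low modes treated after Grimme). The neural network potential OrbMol v2 gave both geometries and energies. For this addition I write down a barrier that comes to 6.6 kcal/mol. My last question gets its answer too: this step has a reaction energy of -24.8 kcal/mol between the path's two minima. One arrangement and conformer of the partners was followed, and a lower one is not ruled out. The potential stands in for ωB97M-V with def2-TZVPD.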